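`c1cc([C@@H:6]([O:9][CH:2]=[CH2:3])[CH:4]=[CH2:7])ccn1`

Look at the group on C6: that is the one thing that differs between these two reactions. In one member it is 4-pyridyl, in the other pentafluorophenyl. Here is the first as a labelled reaction, `c1cc([C@@H:6]([O:9][CH:2]=[CH2:3])[CH:4]=[CH2:7])ccn1>>c1cc(/[CH:6]=[CH:4]\[CH2:7][CH2:3][CH:2]=[O:9])ccn1`, and here is the second, `Fc1c(F)c(F)c([C@@H:6]([O:9][CH:2]=[CH2:3])[CH:4]=[CH2:7])c(F)c1F>>Fc1c(F)c(F)c(/[CH:6]=[CH:4]\[CH2:7][CH2:3][CH:2]=[O:9])c(F)c1F`.

What can you read off the drawing? C6 carries the aromatic ring, O9 and C4. O9 is bonded to C2, C2 to C3, and C4 to C7. Walk along C3, C2, O9, C6, C4 and C7 and you have a chain of six atoms, with C3 and C7 at its ends. Those ends join: C3-C7 forms and O9-C6 breaks. C2-O9 rises to a double bond, C6-C4 rises to a double bond, and C3-C2 and C4-C7 each drop to a single bond.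

Where, then, does the change sit? Directly on C6, an atom that loses a bond. You now have three questions. What does the swap do to the barrier? What happens to O9-C6, the bond on the changed atom? And what happens to C3-C7, a bond between two other atoms?

Take the energy now. What follows is electronic energy at ωB97M-V/def2-TZVP on geometries from B3LYP-D3(BJ)/def2-SVP in the gas phase, with each barrier counted from the reactant at its lowest located minimum, wherever nothing else is named. For this pair, going from the 4-pyridyl member to the pentafluorophenyl member raises the barrier in electronic energy above the reactant at its lowest located minimum at ωB97M-V/def2-TZVP//B3LYP-D3(BJ)/def2-SVP in the gas phase by 2.4 kcal/mol, from 36.9 kcal/mol to 39.3 kcal/mol. A second reading of the two barriers comes from the method that supplied the geometries: the barrier in electronic energy above the reactant at its lowest located minimum at B3LYP-D3(BJ)/def2-SVP in the gas phase for the 4-pyridyl member, 29.6 kcal/mol, is lower than that for the pentafluorophenyl member, 31.8 kcal/mol.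

Now go to the transition states. In both calculations the ring of six reacting atoms is a boat. How do you follow a bond there? By its order: bond orders are Wiberg bond orders in the IAO basis, at B3LYP-D3(BJ)/def2-SVP.

The group stands on C6. The bond to ask about next is O9-C6. How does it compare across the pair? The two members are about the same in the O9-C6 distance and the share of its change in bond order that O9-C6 has made, all at the transition state. The optimised structures have lengths of 2.48 Å for C3-C7 and 2.00 Å for O9-C6 at the transition state of the 4-pyridyl member, and lengths of 2.62 Å for C3-C7 and 1.97 Å for O9-C6 at the transition state of the pentafluorophenyl member.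

Now turn to C3-C7, the bond that forms. What is its distance? C3-C7 at the transition state of the pentafluorophenyl member, 2.62 Å, is longer than that bond at the transition state of the 4-pyridyl member, 2.48 Å. And how far has it come? The share of its change in bond order that C3-C7 has made at the transition state of the pentafluorophenyl member, 20%, is smaller than that at the transition state of the 4-pyridyl member, 26%. Within each member, which bond is further along? O9-C6 is further along than C3-C7 at the transition state of the 4-pyridyl member, and at the transition state of the pentafluorophenyl member, C3-C7 is less advanced than O9-C6.

Where does the step end? The reaction energy in electronic energy between the reactant and the product, each at its lowest located minimum at ωB97M-V/def2-TZVP//B3LYP-D3(BJ)/def2-SVP in the gas phase for the pentafluorophenyl member, -20.1 kcal/mol, is lower than that for the 4-pyridyl member, -18.0 kcal/mol.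

Does the C3-C7 distance at the transition state go along with the barrier in this pair?

In this pair the lower barrier in electronic energy above the reactant at its lowest located minimum at ωB97M-V/def2-TZVP//B3LYP-D3(BJ)/def2-SVP in the gas phase goes with the shorter C3-C7 distance at the transition state.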